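The question is which bonds change in the step `COC(=O)[C:6]1=[C:3](N(C)C(C)=O)[C@@H:7]2O[C@H:1]1[CH:9]=[CH:5]2>>COC(=O)[C:6]#[C:3]N(C)C(C)=O.o1[cH:7][cH:5][cH:9][cH:1]1` and how high its barrier is.

No bond has to be made between atoms that start unbonded, and two have to be broken: C7-C3 and C1-C6. Everything else that changes is a change of bond order along the carbon skeleton.

The reactant is a bridged bicyclic system. C1, C6, C3, C7, C5 and C9 make a six-membered carbon ring, and one oxygen bridges C1 and C7, so each of these two carbons carries the oxygen, one hydrogen and two ring carbons. The bridge divides the skeleton into two five-membered rings that share the oxygen, C1 and C7: one runs through C6 and C3, the other through C9 and C5. The six-membered ring holds two double bonds, C6-C3 and C5-C9. C6 bears a methyl ester group, and C3 bears the nitrogen of an amide, which also carries a methyl group and an acetyl group.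

Now look at where the two breaking bonds sit. C7-C3 links the bridgehead C7 to the carbon with the amide, and C1-C6 links the bridgehead C1 to the carbon with the ester. With both gone, C6 and C3 leave as a two-carbon unit, and C6-C3 rises to a triple bond; this open-chain product keeps the ester on C6 and the nitrogen on C3. What remains is C1, C9, C5, C7 and the oxygen, a five-membered ring. C7-C5 rises to a double bond, C9-C1 rises to a double bond and C5-C9 drops to a single bond, so this ring leaves as furan. The two carbon-oxygen bonds of the bridge stay intact, and the bridging oxygen becomes the ring oxygen of furan. One molecule gives two, and the step read in reverse is the cycloaddition of furan, through C1 and C7, to the triple bond C6-C3.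

How high is the barrier to breaking C7-C3 and C1-C6?

No structure was relaxed in a solvent: each number there rests on single points at the gas-phase geometries and is set against the gas phase; energies are electronic, at B3LYP-D3(BJ)/def2-SVP, the barrier counted from the minimum at the reactant end of the path; 0.5 kcal/mol or less counts as about the same. The calculation finds a barrier of 33.4 kcal/mol in the gas phase. Acetonitrile raises the barrier by 1.7 kcal/mol in the conductor-like model and raises it by 2.0 kcal/mol in SMD. Toluene raises the barrier by 0.9 kcal/mol in the conductor-like model and raises it by 1.1 kcal/mol in SMD. Of the two solvents in the conductor-like model, acetonitrile gives the higher barrier, by 0.8 kcal/mol. By charge is meant the IAO charge. The labelled atoms are the ring carbons C1, C3, C5, C6, C7 and C9 as drawn: at them C7-C3 and C1-C6 break, C7-C5 and C9-C1 each rise to a double bond, C6-C3 rises to a triple bond, and C5-C9 drops to a single bond. The labelled atoms bear about as much charge, whatever its sign, at the transition state as at the reactant end of the path. Of every 100 steps computed alike whose labelled atoms bear about as much charge, signs aside, at the transition state, acetonitrile in the conductor-like model lowers the barrier in 47, leaves it about the same in 35 and raises it in 18: this step is one of the 18 with the higher barrier; in SMD acetonitrile raises this step's barrier. On the same geometries the more reliable ωB97M-V/def2-TZVP gives this step a gas-phase barrier of 41.1 kcal/mol.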